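In `C[S:7]CC1CC1` the sulfur S7 carries a methyl group and a cyclopropylmethyl group, and in `CC(=O)[CH2:2][Br:9]` the methylene carbon C2 carries Br9 and stands next to a carbonyl group. The reaction as drawn is `C[S:7]CC1CC1.CC(=O)[CH2:2][Br:9]>>CC(=O)[CH2:2][S@@+:7](C)CC1CC1.[Br-:9]`. As drawn, from left to right, this step is a bimolecular alkylation of a sulfide by an alkyl halide to a sulfonium salt. S7-C2 forms, C2-Br9 breaks, and Br9 ends as a free bromide anion.

From the structures, S7 would attack C2 from the side opposite Br9. The forecaster reasoned that a primary carbon would leave that approach open. The methyl and cyclopropylmethyl groups were thought to leave the lone pair of S7 free for attack. The forecaster argued that the carbonyl group next to C2 would lower the transition state by overlap of its pi system. Bromide should be a good leaving group. The forecaster assumed that the sulfide would be a fairly good nucleophile, and that its neutrality would give a barrier above that of an anionic nucleophile. The forecaster judged the height of the barrier from these features. The forecaster pictured the two bond changes as concerted, with both bonds changing together. The forecaster thought that charge would develop only as bromide departed, and that the transition state would be central. The path should have a single transition state, with no hidden intermediate or second stage.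

Unless something else is named, an energy here is an electronic energy at B3LYP-D3(BJ)/ma-def2-SVP (with p functions on hydrogen) in a conductor-like polarizable continuum model of acetonitrile, and a barrier is counted from the complex of the two partners; the geometries were optimised in that medium too. By bond order is meant the Wiberg bond order in the IAO basis. The distances to watch run from C2 to S7 and to Br9: 4% into the stretch of the path in which the bonds change, the electronic energy at B3LYP-D3(BJ)/ma-def2-SVP (with p functions on hydrogen) in a conductor-like polarizable continuum model of acetonitrile stands at 3.0 kcal/mol above the complex of the two partners; S7-C2 is 2.88 Å long (bond order 0.06), C2-Br9 is 2.06 Å long (0.87).

Where does the transition state lie? The transition state lies at 47% of the stretch of the path in which the bonds change. The blind forecast that the transition state would be central holds: judged by how far the bond changes have come at the transition state, 46% on average (under 40% early, over 60% late), the transition state is central; the per cent of the stretch says where it lies on the way, which is another measure.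

How high does it stand? The calculation gives a 17.0 kcal/mol barrier in electronic energy above the complex of the two partners at ωB97M-V/def2-TZVP//B3LYP-D3(BJ)/ma-def2-SVP (with p functions on hydrogen) in a conductor-like polarizable continuum model of acetonitrile. Beside it stands a 10.3 kcal/mol barrier in electronic energy above the complex of the two partners at B3LYP-D3(BJ)/ma-def2-SVP (with p functions on hydrogen) in a conductor-like polarizable continuum model of acetonitrile. The blind forecast of 16.0 kcal/mol for the barrier in electronic energy above the complex of the two partners at B3LYP-D3(BJ)/ma-def2-SVP (with p functions on hydrogen) in a conductor-like polarizable continuum model of acetonitrile came out 5.7 kcal/mol too high.

Do S7-C2 and C2-Br9 change together or one after the other? S7-C2 reaches half of its change at 55% of the stretch of the path in which the bonds change, and C2-Br9 reaches half of its change at 45% of that stretch. The blind forecast that the two bonds would change together along the path has the numbers leaning against it: they put C2-Br9 ahead of S7-C2, though not by enough on every measure for a firm call.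

Beyond the saddle point, the bonds to read again are S7-C2 and C2-Br9: 73% into the stretch of the path in which the bonds change, the electronic energy at B3LYP-D3(BJ)/ma-def2-SVP (with p functions on hydrogen) in a conductor-like polarizable continuum model of acetonitrile stands at 5.6 kcal/mol above the complex of the two partners; S7-C2 is 2.18 Å long (bond order 0.69), C2-Br9 is 2.71 Å long (0.18). The point at 73% of that stretch is not the path's end: its energy stands 13.2 kcal/mol above the minimum at the product end of the path. The step has a -7.6 kcal/mol reaction energy in electronic energy between the minima at the two ends of the path at B3LYP-D3(BJ)/ma-def2-SVP (with p functions on hydrogen) in a conductor-like polarizable continuum model of acetonitrile. The blind forecast that the path would run in one stage holds: the path has a single stage.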